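Start with what the drawing shows: `COc1cccc([C:8]#[C:9][CH2:6][O:3][S:2]C)c1>>COc1cccc([C:8](=[C:9]=[CH2:6])[S@@:2](C)=[O:3])c1`. The second reaction starts from `COC([C:8]#[C:9][CH2:6][O:3][S:2]C)OC` and ends at `[CH2:6]=[C:9]=[C:8](C(OC)OC)[S@:2](C)=[O:3]`. Both starting materials carry the same chain. A methyl group sits on sulfur S2, S2 is bonded to oxygen O3, O3 to the methylene carbon C6, and C6 to the alkyne carbon C9. The other alkyne carbon, C8, bears the one group that differs: a 3-methoxyphenyl ring in one reaction, a dimethoxymethyl group in the other. In each product S2 sits on C8 with O3 doubly bonded to it, and C6 has become the methylene end of an allene. So C8-S2 forms and C6-O3 breaks. At the transition state the reacting atoms form a ring of five atoms. The varied group stands directly on C8, an atom that gains a bond.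

The forecaster reasoned that the group on C8 would bear directly on the barrier. It expected the aryl ring to delocalize the stretched bonds of the transition state as the allene began to form. It thought the ring would also ease the bending of C8 out of line. The saturated carbon of the dimethoxymethyl group was thought to offer no conjugation to the forming allene. The forecaster concluded that the 3-methoxyphenyl member should have the lower barrier, and it guessed a figure for the gap.

Unless something else is named, barriers are counted from the minimum at the reactant end of the path and given in electronic energy, in the gas phase, at ωB97M-V/def2-TZVP//B3LYP-D3(BJ)/def2-SVP. The blind forecast that the 3-methoxyphenyl member would have the lower barrier does not hold: the barrier in electronic energy above the minimum at the reactant end of the path at ωB97M-V/def2-TZVP//B3LYP-D3(BJ)/def2-SVP in the gas phase for the dimethoxymethyl member, 17.4 kcal/mol, is lower than that for the 3-methoxyphenyl member, 21.9 kcal/mol. As for the size of the gap, the blind forecast of 1.5 kcal/mol for the gap by which the 3-methoxyphenyl member would lie below the other, both barriers taken in electronic energy above the minimum at the reactant end of the path at ωB97M-V/def2-TZVP//B3LYP-D3(BJ)/def2-SVP in the gas phase, came out 6.0 kcal/mol too large. In the calculation, the barrier in electronic energy above the minimum at the reactant end of the path at ωB97M-V/def2-TZVP//B3LYP-D3(BJ)/def2-SVP in the gas phase of the 3-methoxyphenyl member lies 4.5 kcal/mol above that of the dimethoxymethyl member. The same pair can also be read at the geometry's own level. The 3-methoxyphenyl member has a barrier for the 3-methoxyphenyl member of 21.5 kcal/mol in electronic energy above the minimum at the reactant end of the path at B3LYP-D3(BJ)/def2-SVP in the gas phase. The dimethoxymethyl member has a barrier for the dimethoxymethyl member of 19.2 kcal/mol in electronic energy above the minimum at the reactant end of the path at B3LYP-D3(BJ)/def2-SVP in the gas phase.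

Turning to the transition states, the charges are IAO charges and the bond orders are of Wiberg's kind, in the IAO basis, at B3LYP-D3(BJ)/def2-SVP. Now the bond forming at C8 and the bond breaking at C6. C8-S2 is further along than C6-O3 at the transition state of the dimethoxymethyl member, while C8-S2 and C6-O3 are about equally far along at the transition state of the 3-methoxyphenyl member. Counting both bonds at once, the mean share of their change in bond order that the two forming and breaking bonds have made at the transition state of the 3-methoxyphenyl member, 51%, is smaller than that at the transition state of the dimethoxymethyl member, 58%. On how evenly the two bonds change, the synchronicity at the transition state of the dimethoxymethyl member, 0.72, is smaller than that at the transition state of the 3-methoxyphenyl member, 0.98. Along the path, the transition state is central in both members. Where the step ends, the reaction energy in electronic energy between the minima at the two ends of the path at ωB97M-V/def2-TZVP//B3LYP-D3(BJ)/def2-SVP in the gas phase for the 3-methoxyphenyl member, -2.2 kcal/mol, is higher than that for the dimethoxymethyl member, -4.2 kcal/mol.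

Then the charges on the reacting atoms. At the two atoms of the breaking bond, the charge on C6 at the transition state of the dimethoxymethyl member, -0.11 e, is more positive than that at the transition state of the 3-methoxyphenyl member, -0.14 e, and the charge on O3 at the transition state of the dimethoxymethyl member, -0.65 e, and that at the transition state of the 3-methoxyphenyl member, -0.65 e, are about the same. The carbon that carries the varied group comes next, and the charge on C8 at the transition state of the 3-methoxyphenyl member, -0.08 e, is more positive than that at the transition state of the dimethoxymethyl member, -0.16 e. Across the new bond from that carbon, the charge on S2 at the transition state of the dimethoxymethyl member, 0.79 e, is more positive than that at the transition state of the 3-methoxyphenyl member, 0.69 e. Does the charge on S2 at the transition state go along with the barrier here?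

In this pair the lower barrier in electronic energy above the minimum at the reactant end of the path at ωB97M-V/def2-TZVP//B3LYP-D3(BJ)/def2-SVP in the gas phase goes with the more positive charge on S2 at the transition state.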